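`OC[OH:7].C[CH2:3]C`

I read the structures before anything else. Propane, `C[CH2:3]C`, is the same in both reactions. Its middle carbon C3 carries two methyl groups and the hydrogen H3. The other partner brings an oxygen, O7, with the hydrogen H7 on it. In the hydroxymethyl member that partner is `OC[OH:7]`, and in the hydroxy member it is `O[OH:7]`. The group that changes sits directly on O7, an atom that gives up one bond and takes on another. Everything else is untouched.

I write down the bonds. C3-H3 breaks. O7-H7 breaks. C3-O7 forms, and H3-H7 forms. The four reacting atoms make a ring of four atoms at the transition state. The products are dihydrogen plus `CC(C)OCO` or `CC(C)OO`.

What would one expect from the drawings alone? The forecaster reasoned that an oxygen next to O7 should weaken the O7-H7 bond and make H7 more protic. It thought that the hydroxymethyl member would have an ordinary strong bond from oxygen to hydrogen, with its second hydroxyl too remote to matter. The forecaster argued that a weakly bound H7 should make the stretching of O7-H7 less costly. It also pictured the peroxide oxygen as a softer centre for carbon to bond to. The forecaster judged that a weaker new bond from carbon to oxygen would offset this only in part. It therefore expected the hydroxy member to have the lower barrier, by a definite margin.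

Now I need energies, and I fix the convention: barriers are counted from the separate reactants, each as the data set optimised it on its own; unless something else is named they are given in electronic energy, in the gas phase, at B3LYP-D3/TZVP. The energies are the RGD1 data set's own, at B3LYP-D3/TZVP; the set assigned each saddle point to its reaction with a trained classifier and reports no path followed from any of them at a DFT level; bond orders and charges are ours, at B3LYP-D3(BJ)/def2-SVP on the data set's geometries.

Which member, then: the blind forecast that the hydroxy member would have the lower barrier holds: the barrier in electronic energy at B3LYP-D3/TZVP in the gas phase (above the separate reactants, each as the data set optimised it on its own) for the hydroxy member, 90.6 kcal/mol, is lower than that for the hydroxymethyl member, 99.5 kcal/mol. On the size of the gap, the blind forecast of 6.0 kcal/mol for the gap by which the hydroxy member would lie below the other, both barriers taken in electronic energy at B3LYP-D3/TZVP in the gas phase (above the separate reactants, each as the data set optimised it on its own), came out 2.9 kcal/mol too small. Stated from one member to the other, the barrier in electronic energy at B3LYP-D3/TZVP in the gas phase (above the separate reactants, each as the data set optimised it on its own) of the hydroxy member lies 8.9 kcal/mol below that of the hydroxymethyl member.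

I turn to the two saddle points, one bond at a time. The changed group sits on O7. I take O7-H7 as my opening question. The hydroxymethyl member shows an O7-H7 distance of 1.40 Å at the transition state of the hydroxymethyl member. The hydroxy member shows an O7-H7 distance of 1.37 Å at the transition state of the hydroxy member. Next the other bond at O7: C3-O7 at the transition state of the hydroxy member, 2.24 Å, is shorter than O7-C3 at the transition state of the hydroxymethyl member, 2.44 Å. For the dihydrogen pair, H7-H3 at the transition state of the hydroxymethyl member, 0.89 Å, and H3-H7 at the transition state of the hydroxy member, 0.87 Å, are about the same.

How far has each bond changed? I need a definition for that: the bond orders are of Wiberg's kind, in the IAO basis, at B3LYP-D3(BJ)/def2-SVP on the data set's geometries. Within the hydroxymethyl member, C3-H3 is further along than O7-C3 at the transition state of the hydroxymethyl member, and O7-H7 is further along than O7-C3 at the transition state of the hydroxymethyl member. Within the hydroxy member, at the transition state of the hydroxy member, C3-O7 is less advanced than C3-H3, and at the transition state of the hydroxy member, O7-H7 and H3-H7 are about equally far along. On the average over the four bonds, the mean share of their change in bond order that the four forming and breaking bonds have made at the transition state of the hydroxymethyl member, 62%, and that at the transition state of the hydroxy member, 59%, are about the same. On evenness, the synchronicity at the transition state of the hydroxymethyl member, 0.84, is smaller than that at the transition state of the hydroxy member, 0.91. As to position, the transition state of the hydroxymethyl member is late, and the transition state of the hydroxy member is central.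

I check the product side too: the reaction energy in electronic energy at B3LYP-D3/TZVP in the gas phase (between the molecules of the two sides, each as the data set optimised it on its own) for the hydroxy member, 13.9 kcal/mol, is lower than that for the hydroxymethyl member, 21.3 kcal/mol.

One bond is left, the one on the propane side. And the C3-H3 distance at the transition state?

In this pair the lower barrier in electronic energy at B3LYP-D3/TZVP in the gas phase goes with the shorter C3-H3 distance at the transition state.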